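Student: How far along its path does the saddle point of this step lie, and where does that stand among steps of its kind?

Tutor: Begin with the ring of atoms in which the bonds change, and to find that ring, take the step as drawn: `[CH:7]#[N+:9][O-:8].COC(=O)[C:1]1=[CH:3]CCCC1=O>>COC(=O)[C@@:1]12C(=O)CCC[C@@H:3]1[O:8][N:9]=[CH:7]2`. At the saddle point the reacting atoms form a ring of five atoms: walk round it and you meet C7, N9, O8, C3 and C1, and from C1 you come back to C7. The step drawn here, read from left to right, is a 1,3-dipolar cycloaddition of a nitrile oxide to an alkene.

Now take the partners one at a time. The nitrile oxide is the small one, `[CH:7]#[N+:9][O-:8]`. Its carbon, C7, carries a single hydrogen and is joined by a triple bond to N9. N9 bears a formal positive charge, and O8, bonded to N9 alone, bears a formal negative charge. That hydrogen is the sole substituent on this partner.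

The alkene, `COC(=O)[C:1]1=[CH:3]CCCC1=O`, is a six-membered carbon ring. C1 and C3 are joined by the double bond. From C3 the ring runs through three methylene groups to a ketone carbon, and that carbon closes back onto C1. C1 therefore has no hydrogen: it bears a methyl ester group and stands next to the ketone carbonyl. C3 bears one hydrogen and stands next to a ring methylene. So the two ends of the double bond carry different groups: two carbonyl carbons on C1, a hydrogen and a methylene on C3.

Now read across the arrow. C7-C1 forms, a new carbon-carbon bond. O8-C3 forms, a new carbon-oxygen bond. C1-C3 drops to a single bond. C7-N9 drops to a double bond. No bond breaks in the drawing.

The product is `COC(=O)[C@:1]12[CH:7]=[N:9][O:8][C@H:3]1CCCC2=O`. C1 now carries four carbons: the ester carbon, the ketone carbon, C3 and C7. C3 carries O8, its hydrogen, C1 and the ring methylene. C7 keeps its hydrogen. A second ring now shares C1-C3 with the carbon ring, and the ester group and the ketone stay where they were.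

What remains is to place the saddle point on the path between these two ends. At B3LYP-D3(BJ)/def2-SVP in the gas phase: electronic energies, counted from the complex of the two partners; a bond's progress is the share made of its change in Wiberg bond order between the path's two ends. 15.7 kcal/mol up to the saddle point, -30.5 kcal/mol from end to end of the path. The saddle point has C7-C1 at 2.22 Å (bond order 0.27) and O8-C3 at 2.22 Å (bond order 0.27). 29%: so far, on the mean, the two forming bonds have come at the saddle point; over 1,461 steps of the class, computed alike, the median is 26%, and the middle eight tenths run from 21% to 31%: this step lies inside that span. Cut in two at their median reaction energy, -34.6 kcal/mol, these steps part so: the more downhill half has its saddle points at a median of 24%, the other half at 29%: in this class the bonds have come less far at the saddle points of the more downhill steps; this step is of the less downhill half. Taken class by class, 87 classes computed alike: the classes' saddle points lie at a median of 27% in the third with the most downhill median reaction energies (-107.9 kcal/mol to -31.5 kcal/mol), 39% in the middle third, 51% in the third at the uphill end (-9.5 kcal/mol to +39.7 kcal/mol); this step's class, at -34.6 kcal/mol, belongs to the first third; for related steps textbooks know this direction, the more downhill the earlier the saddle point, as the Hammond postulate. A next step of this step's class has 5 points to allow for around the class's median: eight of ten or more of its steps keep within that; less far the more downhill that next step is. For steps of this kind the more reliable ωB97M-V/def2-TZVP puts the reaction energy about 10 kcal/mol lower than B3LYP-D3(BJ)/def2-SVP does, which would make it about -40 kcal/mol for this step. At ωB97M-V/def2-TZVP the median reaction energy for this step's class would be about -45 kcal/mol in place of -34.6 kcal/mol.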